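Question: for the rearrangement `N/[CH:9]=[N+:8](\[O-:3])[CH2:7]O>>N[CH:9]([N:8]=[O:3])[CH2:7]O`, how does the barrier respond when the level of theory is changed while the structures stay as they were optimised?

Answer. In the reactant `N/[CH:9]=[N+:8](\[O-:3])[CH2:7]O`, N8 carries a formal positive charge and three neighbours: the oxide oxygen O3 with its formal negative charge, the methylene carbon C7, and C9, to which it is drawn with a double bond. C7 bears a hydroxyl group, and C9 bears an amino group and one hydrogen. In the product `N[CH:9]([CH2:7]O)[N:8]=[O:3]`, the hydroxymethyl group stands on C9, and N8 keeps only C9 and O3 as neighbours, with no formal charges left. The group therefore moves from nitrogen to the adjacent carbon. C9-C7 forms, and C7-N8 breaks. As drawn, C9-N8 drops to a single bond, and N8-O3 rises to a double bond. At the saddle point the reacting atoms C7, N8 and C9 form a ring of three atoms.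

The saddle point and the minima on both sides of it were optimised at B3LYP-D3(BJ)/def2-SVP, and each other level enters as a single point on those structures. Two things are open. By how much does the barrier move on going to each other level? And what is the barrier at each of them?

A convention comes before any energy: energies are given in electronic energy at B3LYP-D3(BJ)/def2-SVP in the gas phase, unless something else is named, and a barrier is counted from the minimum at the reactant end of the path.

The shifts are taken from the level of the geometry, beginning with the same level stripped of its dispersion term. The calculation gives that going from B3LYP-D3(BJ)/def2-SVP to B3LYP/def2-SVP//B3LYP-D3(BJ)/def2-SVP, in electronic energy in the gas phase, moves the barrier, counted from the minimum at the reactant end of the path, by 0.7 kcal/mol, which counts as about the same. For the second level, the calculation gives that going from B3LYP-D3(BJ)/def2-SVP to M06-2X/def2-TZVP//B3LYP-D3(BJ)/def2-SVP, in electronic energy in the gas phase, raises the barrier, counted from the minimum at the reactant end of the path, by 2.1 kcal/mol. For the third, the calculation gives that going from B3LYP-D3(BJ)/def2-SVP to ωB97M-V/def2-TZVP//B3LYP-D3(BJ)/def2-SVP, in electronic energy in the gas phase, raises the barrier, counted from the minimum at the reactant end of the path, by 1.1 kcal/mol.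

Now the barriers themselves, in the same order of levels. According to the calculations, keeping the structures of the saddle point and of the minima on both sides as B3LYP-D3(BJ)/def2-SVP gave them, the barrier in electronic energy above the minimum at the reactant end of the path in the gas phase is 48.4 kcal/mol at B3LYP-D3(BJ)/def2-SVP, 49.1 kcal/mol at B3LYP/def2-SVP, 50.5 kcal/mol at M06-2X/def2-TZVP and 49.5 kcal/mol at ωB97M-V/def2-TZVP.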